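The 4-methylphenyl member: `Cc1ccc([N+:7]([BH-:6](C)C)=[CH2:3])cc1>>Cc1ccc([N:7]([B:6](C)C)[CH3:3])cc1`. The 3-chlorophenyl member: `C[BH-:6](C)[N+:7](c1cccc(Cl)c1)=[CH2:3]>>C[B:6](C)[N:7](c1cccc(Cl)c1)[CH3:3]`. The pair shown is made of two reactions of a single class: from left to right as drawn, a hydride shift from boron to carbon in the Lewis adduct of a borane and an imine each time.

One group is swapped between the two reactions, the substituent on the aryl ring at N7: the 4-methylphenyl member has a methyl group para to the ring carbon bonded to N7, the 3-chlorophenyl member a chlorine atom meta to that carbon. Neither substituent stands on an atom whose bonds change, nor next to one; each is further off, out on the ring, and keeps that place on both sides of each reaction.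

Now the reacting core, the same in both members. The left-hand side is one molecule: N7 carries a formal plus charge, a double bond to the methylene carbon C3 and a single bond to B6, and B6 carries a formal minus charge, two methyl groups and H6. The right-hand side is again one molecule, neutral, with C3 as a methyl group on N7 and B6 left with its two methyl groups and N7. H6-C3 is the new bond there. B6-H6 is lost. C3-N7 drops to a single bond.

Both reaction energies are defined alike: the difference between the reactant and the product, each at its lowest located minimum, with the left-hand side subtracted; a difference of 1.0 kcal/mol or less is too close to call; above that, the lower reaction energy is the more negative or less positive one; the same structures, those optimised at B3LYP-D3(BJ)/def2-SVP, are used at both levels; the reaction energies compared are electronic ones, for the gas phase. At M06-2X/def2-TZVP the reaction energy of the 4-methylphenyl member is -37.2 kcal/mol and that of the 3-chlorophenyl member -38.5 kcal/mol: a difference of 1.3 kcal/mol, and the 3-chlorophenyl member lies lower. The 4-methylphenyl member has a reaction energy of -37.4 kcal/mol at ωB97M-V/def2-TZVP, the 3-chlorophenyl member one of -38.5 kcal/mol: a difference of 1.1 kcal/mol, and the 3-chlorophenyl member lies lower. The difference, the 3-chlorophenyl member's reaction energy less the 4-methylphenyl member's, is itself a reaction energy: that of a formal exchange, the 3-chlorophenyl member's reaction run forwards and the 4-methylphenyl member's run backwards. The step from M06-2X/def2-TZVP to ωB97M-V/def2-TZVP changes the reaction energy of the 4-methylphenyl member by -0.2 kcal/mol and that of the 3-chlorophenyl member by 0.0 kcal/mol; the difference reads -1.3 kcal/mol at M06-2X/def2-TZVP and -1.1 kcal/mol at ωB97M-V/def2-TZVP and so changes by 0.2 kcal/mol. In this class, where 115 pairs of 80 reactions are counted, one reaction energy shifts by 0.6 kcal/mol and a pair's difference by 0.2 kcal/mol (median sizes); in eight pairs out of ten the difference changes by 0.4 kcal/mol at most; a lower member can be named at M06-2X/def2-TZVP in 82 pairs: at ωB97M-V/def2-TZVP the same member is lower in 78, the other in none, and the call is too close in 4; this pair was itself counted. On a further pair from this class, carry the difference at M06-2X/def2-TZVP over unchanged; eight times out of ten the difference at ωB97M-V/def2-TZVP lies within 0.4 kcal/mol of that; in 78 of the 82 ranked pairs the lower member stays the same; the 0.2 kcal/mol of a difference compares with 0.6 kcal/mol for a reaction energy on its own: at least double; what is measured is the change of level, not the error of either level. This pair's own difference changes by 0.2 kcal/mol between the two settings, within the rule's 0.4 kcal/mol; and the 3-chlorophenyl member keeps the lower reaction energy from M06-2X/def2-TZVP to ωB97M-V/def2-TZVP.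

How often such an estimate holds was counted on some computed cases of the class; for further cases it may hold less often.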